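`N#C[C:6]#[N+:3][CH-:7][C:1](C(F)(F)F)=[O:9]`

The drawing already places the groups that matter. C6 carries the cyano group and is bonded to N3, which bears a formal positive charge. N3 is bonded to C7, a carbon with one hydrogen and a formal negative charge. C7 is bonded to C1, and C1 carries the trifluoromethyl group and the carbonyl oxygen O9. The step is drawn as `N#C[C:6]#[N+:3][CH-:7][C:1](C(F)(F)F)=[O:9]>>N#C[c:6]1[n:3][cH:7][c:1](C(F)(F)F)[o:9]1`. As drawn, from left to right, this step is a ring closure of a C-acyl nitrile ylide to an oxazole.

The one bond that the drawing marks as new is C6-O9, and it joins the two ends of the chain. In the product, C1-O9 drops to a single bond, C6-N3 drops to a double bond, and C7-C1 rises to a double bond. The product has a five-membered ring of C6, N3, C7, C1 and O9, with the cyano group still on C6 and the trifluoromethyl group still on C1.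

The saddle point and the minima on both sides were optimised at B3LYP-D3(BJ)/def2-SVP in the gas phase. The five other levels discussed here are single points on those structures. Two questions are open. How high is the barrier to closing C6-O9 at each level? And what energy does each level assign to the step as a whole?

Unless something else is named, an energy here is an electronic energy at B3LYP-D3(BJ)/def2-SVP in the gas phase and a barrier is counted from the reactant at its lowest located minimum. The reference for this case is a barrier of 2.5 kcal/mol in electronic energy above the reactant at its lowest located minimum at B3LYP-D3(BJ)/def2-SVP in the gas phase. Among the single points, the calculation begins with a barrier of 2.2 kcal/mol in electronic energy above the reactant at its lowest located minimum at B3LYP/6-31G(d)//B3LYP-D3(BJ)/def2-SVP in the gas phase. In the same basis set, the next entry is a barrier of 1.5 kcal/mol in electronic energy above the reactant at its lowest located minimum at B3LYP-D3(BJ)/6-31G(d)//B3LYP-D3(BJ)/def2-SVP in the gas phase. A further single point gives a barrier of 3.3 kcal/mol in electronic energy above the reactant at its lowest located minimum at M06-2X/6-31G(d)//B3LYP-D3(BJ)/def2-SVP in the gas phase. The entry after it is a barrier of 3.9 kcal/mol in electronic energy above the reactant at its lowest located minimum at M06-2X/6-311+G(d,p)//B3LYP-D3(BJ)/def2-SVP in the gas phase. The sequence closes with a barrier of 2.5 kcal/mol in electronic energy above the reactant at its lowest located minimum at PBE0-D3(BJ)/def2-TZVP//B3LYP-D3(BJ)/def2-SVP in the gas phase.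

Now the energy of the whole step, from the open chain to the ring. The reference here is a -38.1 kcal/mol reaction energy in electronic energy between the reactant and the product, each at its lowest located minimum at B3LYP-D3(BJ)/def2-SVP in the gas phase. The single points, taken in the same sequence, start from a -40.0 kcal/mol reaction energy in electronic energy between the reactant and the product, each at its lowest located minimum at B3LYP/6-31G(d)//B3LYP-D3(BJ)/def2-SVP in the gas phase. Then comes a -40.4 kcal/mol reaction energy in electronic energy between the reactant and the product, each at its lowest located minimum at B3LYP-D3(BJ)/6-31G(d)//B3LYP-D3(BJ)/def2-SVP in the gas phase. The third entry is a -49.3 kcal/mol reaction energy in electronic energy between the reactant and the product, each at its lowest located minimum at M06-2X/6-31G(d)//B3LYP-D3(BJ)/def2-SVP in the gas phase. The fourth is a -46.0 kcal/mol reaction energy in electronic energy between the reactant and the product, each at its lowest located minimum at M06-2X/6-311+G(d,p)//B3LYP-D3(BJ)/def2-SVP in the gas phase. The calculation ends this series with a -44.6 kcal/mol reaction energy in electronic energy between the reactant and the product, each at its lowest located minimum at PBE0-D3(BJ)/def2-TZVP//B3LYP-D3(BJ)/def2-SVP in the gas phase.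

What remains is to set each barrier beside the one from the level of the geometry, and only for this saddle point. To begin, with B3LYP-D3(BJ)/def2-SVP as the reference, B3LYP/6-31G(d)//B3LYP-D3(BJ)/def2-SVP moves the barrier, counted from the reactant at its lowest located minimum, by no more than 0.3 kcal/mol, in electronic energy in the gas phase: the two values count as about the same. For the next single point, with B3LYP-D3(BJ)/def2-SVP as the reference, B3LYP-D3(BJ)/6-31G(d)//B3LYP-D3(BJ)/def2-SVP moves the barrier, counted from the reactant at its lowest located minimum, by no more than 1.0 kcal/mol, in electronic energy in the gas phase: the two values count as about the same. Turning to the third, with B3LYP-D3(BJ)/def2-SVP as the reference, M06-2X/6-31G(d)//B3LYP-D3(BJ)/def2-SVP moves the barrier, counted from the reactant at its lowest located minimum, by no more than 0.8 kcal/mol, in electronic energy in the gas phase: the two values count as about the same. For the fourth, with B3LYP-D3(BJ)/def2-SVP as the reference, M06-2X/6-311+G(d,p)//B3LYP-D3(BJ)/def2-SVP gives a barrier, counted from the reactant at its lowest located minimum, that is 1.4 kcal/mol higher, in electronic energy in the gas phase. Finally, from B3LYP-D3(BJ)/def2-SVP to PBE0-D3(BJ)/def2-TZVP//B3LYP-D3(BJ)/def2-SVP the barrier, counted from the reactant at its lowest located minimum, moves by 0.0 kcal/mol: the two values count as about the same; both barriers are in electronic energy in the gas phase.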